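The forecaster thought at once of the pair of nitrogen atoms bridging the bicycle in this drawing: `COC(=O)[C@H]1[C@H]([N+](=O)[O-])[C@@H:1]2[N:2]=[N:7][C@@:8]1(C)[N:5]=[N:9]2>>COC(=O)[C@H]1[C@H]([N+](=O)[O-])[CH:1]=[N:2][N:7]=[C:8]1C.[N:9]#[N:5]`.

The step drawn here, read from left to right, is a retro-Diels-Alder loss of dinitrogen from the bicyclic adduct of an azine and an alkene.

What does the drawing hold? C1 and C8 are the two bridgehead atoms. Three bridges join them: N2 and N7 in one, N5 and N9 in another, and two saturated carbon atoms in the third. Of these two carbons, the one beside C1 carries the nitro group and the one beside C8 carries the methyl ester. C8 also bears a methyl group, and C1 bears a hydrogen. Two bonds break, C8-N5 and N9-C1, and N5 and N9 depart as dinitrogen. What remains is a six-membered ring of C1, N2, N7, C8 and the two saturated carbons. In that ring C8-N7 and C1-N2 each rise to a double bond, and N2-N7 drops to a single bond.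

What should the departure cost? The forecaster reasoned that the loss of a very stable triple-bonded molecule should give the step a strong driving force. It expected that force to hold the barrier down. The forecaster reasoned that such a fragmentation should reach its transition state while the structure still resembled the reactant. It concluded that the transition state would be early.

Which of the two bonds should stretch further? The forecaster pictured the methyl group on C8 as a stabiliser of partial radical or cationic character there. C8-N5 should therefore be the longer of the two breaking bonds at the transition state. N9-C1 should stretch less, since C1 would find no such help from its hydrogen or from the neighbouring carbon with the nitro group. The forecaster concluded with a figure for the barrier and a figure for each of these two lengths.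

Now to the calculation, and to the height of the climb. The level is ωB97M-V/def2-TZVP//B3LYP-D3(BJ)/def2-SVP in the gas phase and the energies are given in electronic energy, unless something else is named; a barrier is counted from the minimum at the reactant end of the path. The calculation finds a barrier of 11.5 kcal/mol in electronic energy above the minimum at the reactant end of the path at ωB97M-V/def2-TZVP//B3LYP-D3(BJ)/def2-SVP in the gas phase. The blind forecast of 18.0 kcal/mol for the barrier in electronic energy above the minimum at the reactant end of the path at ωB97M-V/def2-TZVP//B3LYP-D3(BJ)/def2-SVP in the gas phase was 6.5 kcal/mol too high. The far end of the path comes with a reaction energy of -41.0 kcal/mol in electronic energy between the minima at the two ends of the path at ωB97M-V/def2-TZVP//B3LYP-D3(BJ)/def2-SVP in the gas phase.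

How long are the breaking bonds at the top of the climb? The optimised structures have a C8-N5 distance of 1.49 Å at the reactant end of the path, then a C8-N5 distance of 1.82 Å at the transition state. The forecast of 2.15 Å for C8-N5 was 0.33 Å too long.

The second bond comes next. Its two structures show an N9-C1 distance of 1.48 Å at the reactant end of the path, then an N9-C1 distance of 1.79 Å at the transition state. The forecast of 2.05 Å for N9-C1 was 0.26 Å too long.

The last question concerns the bonding at the top of the climb, and where that point stands between the two ends of the path. By bond order is meant the Wiberg bond order in the IAO basis, by charge the IAO charge, at B3LYP-D3(BJ)/def2-SVP. For the two breaking bonds, the bond order of C8-N5 at the transition state, 0.56, and that of N9-C1, 0.59, are about the same. The new ring carries a bond order of 1.24 for C8-N7 at the transition state and a bond order of 1.26 for C1-N2. The remaining two bonds show a bond order of 1.57 for N2-N7 and a bond order of 2.34 for N5-N9.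

How do the two breaking bonds move along the path? The path runs in one stage, and along the path C8-N5 and N9-C1 change together. C8-N5 and N9-C1 are about equally far along at the transition state, with a synchronicity of 0.97 at the transition state.

The departing nitrogen atoms can be followed by their charges. N5 goes from a charge of -0.11 e on N5 at the reactant end of the path to a charge of -0.05 e on N5 at the transition state. N9 goes from a charge of -0.10 e on N9 at the reactant end of the path to a charge of -0.03 e on N9 at the transition state.

How much of the bond breaking is done at this point? C8-N5 has made 42% of its change in bond order, and N9-C1 has made 39% of its change in bond order. The two breaking bonds have made 40% of their change in bond order on average. The blind forecast that the transition state would be early does not hold: the transition state is central.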